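What can be read off the structures before any number is asked for? The methyl member is `C[C:6](=O)/[C:7](C)=[CH:2]/C`, and the whole step is `C[C:6](=O)/[C:7](C)=[CH:2]/C>>C[CH:6]=O.C[C:2]#[C:7]C`. The hydrogen member is `C/[CH:2]=[C:7](\C)[CH:6]=O`, and its step is `C/[CH:2]=[C:7](\C)[CH:6]=O>>C[C:2]#[C:7]C.O=[CH2:6]`. In each reactant the carbonyl carbon C6 is bonded to C7, C7 carries a methyl group and is double-bonded to C2, and C2 carries a methyl group and H2. Between reactant and products C6-H2 forms, C2-H2 breaks, and the bond from C6 to C7 breaks. The reacting atoms C2, C7, C6 and H2 make a ring of four atoms at the transition state. The one group that varies sits on C6 itself, an atom that gets one bond and gives up another.

What would one make of that change without a computer? The forecaster reasoned that a methyl group on the carbonyl carbon would stabilise the reactant by donating electron density into the carbonyl system. It reasoned that this help would be of less use at the compact four-centre transition state. The forecaster argued that the extra group would also take up room at the carbon that receives the hydrogen. The forecaster judged that both effects would point to the hydrogen member as the one with the lower barrier. It expected the gap to stay small, since the group was thought to be remote from the hydrogen donor.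

An energy convention has to be fixed now: what follows is electronic energy at B3LYP-D3/TZVP in the gas phase wherever nothing else is named, with each barrier counted from the reactant as the data set optimised it on its own. The energies are the RGD1 data set's own, at B3LYP-D3/TZVP; the set assigned each saddle point to its reaction with a trained classifier and reports no path followed from any of them at a DFT level; bond orders and charges are ours, at B3LYP-D3(BJ)/def2-SVP on the data set's geometries. On the two barriers: the blind forecast that the hydrogen member would have the lower barrier holds: the barrier in electronic energy at B3LYP-D3/TZVP in the gas phase (above the reactant as the data set optimised it on its own) for the hydrogen member, 90.5 kcal/mol, is lower than that for the methyl member, 91.8 kcal/mol. The calculation gives the difference directly: the barrier in electronic energy at B3LYP-D3/TZVP in the gas phase (above the reactant as the data set optimised it on its own) of the methyl member lies 1.3 kcal/mol above that of the hydrogen member. On the size of the gap: the blind forecast of 1.5 kcal/mol for the gap by which the hydrogen member would lie below the other, both barriers taken in electronic energy at B3LYP-D3/TZVP in the gas phase (above the reactant as the data set optimised it on its own), came out 0.2 kcal/mol too large, which counts as a hit.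

What has to be known next is the picture at each saddle point, and for that a definition is needed: charges are IAO charges and bond orders are Wiberg bond orders in the IAO basis, at B3LYP-D3(BJ)/def2-SVP on the data set's geometries. The varied group stands on C6. The bond to ask about here is C6-H2, and the calculation gives that the share of its change in bond order that C6-H2 has made at the transition state of the hydrogen member, 69%, and that at the transition state of the methyl member, 69%, are about the same. The other changing bond at C6 is the one to C7: the share of its change in bond order that C7-C6 has made at the transition state of the hydrogen member, 31%, and the share of its change in bond order that C6-C7 has made at the transition state of the methyl member, 30%, are about the same. The remaining bond is C2-H2: the share of its change in bond order that C2-H2 has made at the transition state of the hydrogen member, 78%, and that at the transition state of the methyl member, 78%, are about the same. Within the methyl member, C6-H2 is further along than C6-C7 at the transition state of the methyl member, and at the transition state of the methyl member, C6-C7 is less advanced than C2-H2. Within the other, at the transition state of the hydrogen member, C7-C6 is less advanced than C6-H2, and at the transition state of the hydrogen member, C7-C6 is less advanced than C2-H2. On position, the transition state is central in both members.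

Where does charge sit on the four ring atoms? For the substituted carbon the calculation gives that the charge on C6 at the transition state of the hydrogen member, 0.14 e, is more negative than that at the transition state of the methyl member, 0.27 e. For the transferred hydrogen, the charge on H2 at the transition state of the hydrogen member, 0.05 e, and that at the transition state of the methyl member, 0.04 e, are about the same. For the two alkene carbons, the charge on C2 at the transition state of the hydrogen member, 0.06 e, and that at the transition state of the methyl member, 0.07 e, are about the same, and the charge on C7 at the transition state of the hydrogen member, -0.02 e, and that at the transition state of the methyl member, -0.02 e, are about the same.

What do the product sides cost? The calculation gives that the reaction energy in electronic energy at B3LYP-D3/TZVP in the gas phase (between the molecules of the two sides, each as the data set optimised it on its own) for the hydrogen member, 44.7 kcal/mol, is higher than that for the methyl member, 39.1 kcal/mol.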